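`[CH2:5]=[N+:6]=[N-:2].CC(C)[C:4]#[CH:8]>>CC(C)[C:4]1=[CH:8][CH2:5][N:6]=[N:2]1`

`C[CH:5]=[N+:6]=[N-:2].CC(C)[C:4]#[CH:8]>>CC(C)[C:4]1=[CH:8][C@H:5](C)[N:6]=[N:2]1`

Each of the two reactions drawn here, read from left to right, is a 1,3-dipolar cycloaddition of a diazo compound to an alkyne.

Both the hydrogen member and the methyl member use the same partner, a terminal alkyne with C4 triply bonded to C8; C8 carries a hydrogen and C4 an isopropyl group. Each diazo compound is a chain of C5, N6 and N2, with the formal positive charge on N6 and the formal negative charge on N2. In both members two bonds form, C5-C8 and N2-C4, and no bond breaks; C5-N6 drops to a single bond and C8-C4 drops to a double bond. The one group that is changed stands on C5, an atom that gains a bond: the hydrogen member starts from diazomethane, whose C5 carries two hydrogens, and the methyl member from diazoethane, whose C5 carries a methyl group and one hydrogen. Each product is a ring of five atoms, C4, C8, C5, N6 and N2, with the isopropyl group on C4 and the substituents of C5 retained.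

At 1.0 kcal/mol or less a gap counts as too close to call; all barriers here are electronic energies from one level, B3LYP-D3(BJ)/def2-SVP; the energies in both media rest on the geometries optimised in the gas phase; the two barriers have the same kind of zero: the separated molecules. In the gas phase one finds a barrier of 13.4 kcal/mol for the hydrogen member and of 11.3 kcal/mol for the methyl member; the gap is 2.1 kcal/mol, and the lower barrier is the methyl member's. The hydrogen member comes to a barrier of 14.3 kcal/mol in a conductor-like polarizable continuum model of toluene, the methyl member to one of 12.1 kcal/mol; between the two lies a gap of 2.2 kcal/mol, the methyl member being the lower. The barriers move by +0.9 kcal/mol for the hydrogen member and by +0.8 kcal/mol for the methyl member between the gas phase and the conductor-like model of toluene; taken as the methyl member's barrier less the hydrogen member's, the gap is -2.1 kcal/mol in the gas phase and -2.2 kcal/mol in the conductor-like model of toluene, a move of 0.1 kcal/mol. With 406 pairs of 379 reactions of this class counted, the median size of a barrier's move is 0.9 kcal/mol, that of a gap's move 0.3 kcal/mol; 0.7 kcal/mol or less is the move of eight gaps in ten; the order that is called in the gas phase, in 281 pairs, stands in the conductor-like model of toluene in 261, is turned round in none and is too close to call in 20; the count takes in this pair too. Where a further pair of the class comes in, the gap in the conductor-like model of toluene is estimated as the gap in the gas phase, plus or minus 0.7 kcal/mol in eight cases of ten; a single barrier is another matter: its median move, 0.9 kcal/mol, is at least twice the gap's, 0.3 kcal/mol; what is counted is what the change of medium does to a pair's gap, not the error of the continuum model. This pair's gap moves by 0.1 kcal/mol, within the allowance of 0.7 kcal/mol; the methyl member has the lower barrier in the gas phase and in the conductor-like model of toluene alike: the order holds.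

How often such an estimate holds was counted on some computed cases of the class; for further cases it may hold less often.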